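`C[C:6]1(C)[C:2](=O)[O:1][C@@H:7]1c1ccncc1>>C[C:6](C)=[CH:7]c1ccncc1.O=[C:2]=[O:1]`

`C[C:6]1(C)[C:2](=O)[O:1][C@@H:7]1CC#N>>C[C:6](C)=[CH:7]CC#N.O=[C:2]=[O:1]`

The two reactions shown share their class: either one, taken from left to right as drawn, is a loss of carbon dioxide from a beta-lactone ([2+2] cycloreversion to an alkene).

The single change between the two structures is the group on C7: a 4-pyridyl ring in the 4-pyridyl member, a cyanomethyl group in the cyanomethyl member. On the left-hand side of each reaction stands one molecule, a beta-lactone with a four-membered ring. Its ring runs through O1, C2, C6 and C7. On the right-hand side stand two molecules: an alkene, which holds C6 and C7, and carbon dioxide, which holds C2 and O1. In both members C6-C2 breaks and C7-O1 breaks, and the ring is gone. C6-C7 rises to a double bond, and O1-C2 rises to a double bond. The changed group stands on C7 on each side, so it sits on an atom whose bonds change: on the left-hand side C7 is a ring atom bound to O1, and on the right-hand side it is an alkene carbon. In the 4-pyridyl member a ring carbon is bound to C7, with the ring nitrogen opposite it. In the cyanomethyl member a methylene carbon is bound to C7, and the cyano group stands on that methylene carbon, one atom off C7.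

Lower means further towards the negative; at 1.0 kcal/mol or less apart, two reaction energies are too close to call; reactants and products keep the structures optimised at B3LYP-D3(BJ)/def2-SVP, where their harmonic frequencies are computed as well; for both members the reaction energy is taken between the separate, relaxed molecules of the two sides, right-hand side less left-hand side; only the kind of energy changes; level and medium stay B3LYP-D3(BJ)/def2-SVP and the gas phase; the conditions behind a free energy are an ideal gas at 1 atm for each molecule, and 298.15 K; where one molecule becomes two, vibration is traded for the free motion of a further molecule, and the entropy so gained puts the reaction energy in free energy below the electronic one.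

Taken in electronic energy, the reaction energy is -10.9 kcal/mol in the 4-pyridyl member's case and -9.1 kcal/mol in the cyanomethyl member's; the 4-pyridyl member's reaction energy is the lower of the two, by 1.8 kcal/mol.

In free energy the reaction energy of the 4-pyridyl member is -24.7 kcal/mol and that of the cyanomethyl member -24.0 kcal/mol: a difference of 0.7 kcal/mol, too close to call.

On paper, the cyanomethyl member's reaction forwards and the 4-pyridyl member's backwards add up to an exchange, whose energy is the cyanomethyl member's reaction energy less the 4-pyridyl member's.

As the kind of energy changes, the 4-pyridyl member's reaction energy shifts by -13.8 kcal/mol, the cyanomethyl member's by -14.9 kcal/mol; the difference between the two changes by 1.1 kcal/mol, from +1.8 kcal/mol to +0.7 kcal/mol.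

In this class, where 196 pairs of 106 reactions are counted, a pair's difference changes by a median of 0.4 kcal/mol, against 13.7 kcal/mol for a reaction energy alone, both as sizes; in eight pairs out of ten the change is 0.7 kcal/mol or less; a lower member can be named in electronic energy in 140 pairs: in free energy the same member is lower in 133, the other in none, and the call is too close in 7; the pairs counted for the class include this pair.

On a further pair from this class, carry the difference in electronic energy over unchanged; eight times out of ten the difference in free energy lies within 0.7 kcal/mol of that; of the 140 ranked pairs the ranking survives in 133; for a single reaction energy the median shift is 13.7 kcal/mol: at least twice a difference's 0.4 kcal/mol; agreement between the two settings is counted; the accuracy of the harmonic treatment is a separate matter.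

This pair: a change of 1.1 kcal/mol in the difference, outside the 0.7 kcal/mol that covers eight pairs in ten; in electronic energy the lower reaction energy belongs to the 4-pyridyl member; in free energy the call is too close.

How often such an estimate holds was counted on some computed cases of the class; for further cases it may hold less often.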